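Which bonds have to be made and which broken here? Read the labels off the reaction as drawn: `C/[C:3]([N:2]=[N+:6]=[N-:4])=[N:1]\c1ccc(C(F)F)cc1>>C[c:3]1[n:2][n:6][n:4][n:1]1-c1ccc(C(F)F)cc1`. The step drawn here, read from left to right, is an azide-tetrazole ring closure. Put your finger on N1 and on N4. In the reactant these two atoms share no bond; in the product N1-N4 is a new bond, the one new bond of the step. And which bond breaks? None: each pair of atoms bonded on the left is still bonded on the right, and the change lies in where the double bonds are drawn. What are you looking at on the left? An imidoyl azide. C3 carries a methyl group, a double bond to N1 and a single bond to N2, the inner nitrogen of the azide group. That group is the chain N2, N6, N4, with N4 as its terminal atom; N6 bears the formal plus charge and N4 the formal minus charge. N1 carries a phenyl ring, and para to N1 on that ring stands a difluoromethyl group. And on the right? A tetrazole: a five-membered ring of one carbon and four nitrogens, in the order C3, N2, N6, N4, N1, drawn with no formal charge on any atom. What becomes of the two bonds at C3 that lead into the ring? N1-C3 drops to a single bond, and C3-N2 rises to a double bond; further along the ring, N2-N6 drops to a single bond. N1 now has three neighbours, C3, N4 and the phenyl ring, and N4 has two, N1 and N6.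

The geometries come from B3LYP-D3(BJ)/def2-SVP and stay the same at both levels; electronic energies in the gas phase are used throughout; reaction energies are differences between the reactant and the product, each at its lowest located minimum. At M06-2X/def2-TZVP this step's reaction energy is -14.3 kcal/mol; at ωB97M-V/def2-TZVP it is -17.1 kcal/mol: the reaction energy shifts by -2.8 kcal/mol. Over 401 counted steps of this class, the same change of level shifts the reaction energy by -2.4 kcal/mol in the median, by -2.9 kcal/mol to -2.2 kcal/mol in eight of ten; this step, one of those counted, lies inside that span. As to a further step of the class, take 2.4 kcal/mol off its reaction energy at M06-2X/def2-TZVP to estimate the one at ωB97M-V/def2-TZVP, give or take 0.5 kcal/mol, as far as that span reaches from the median; the margin tells how well the one level can stand in for the other in this class, not how accurate either is. Applied to this step, the rule turns -14.3 kcal/mol into -16.7 kcal/mol (less 2.4 kcal/mol); the value computed at ωB97M-V/def2-TZVP is -17.1 kcal/mol, a gap of 0.4 kcal/mol, inside the margin.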